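Question: follow the addition of `Fc1ccc([C:5]#[N+:1][O-:6])cc1` to `O=C[C:3](Cl)=[CH2:7]` along its computed path and say where the transition state lies, what its barrier is, and in what order the two new bonds are made.

Start at the reactant end, with both partners intact. In the first molecule C5 carries the fluorophenyl ring and is triply bonded to N1, which bears the formal positive charge; N1 is bonded to O6, which bears the formal negative charge. In the second molecule C3 holds the chlorine atom and the aldehyde group and is doubly bonded to the methylene carbon C7. The product is `O=C[C@:3]1(Cl)[O:6][N:1]=[C:5](c2ccc(F)cc2)[CH2:7]1`, a ring made of O6, N1, C5, C7 and C3. Reading the two sides against each other gives the list of changes. C5-C7 forms. O6-C3 forms. C5-N1 drops to a double bond. C7-C3 drops to a single bond. At the transition state the reacting atoms make a ring of five, with the aldehyde carbonyl group s-cis to the reacting C7-C3 double bond.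

Three things are open. Where on the path is the top? How high is it? Are the two new bonds made side by side, or one after the other?

Two conventions are needed for what comes next. On the energies, barriers are counted from the complex of the two partners; unless something else is named they are given in electronic energy, in the gas phase, at B3LYP-D3(BJ)/def2-SVP. On the bonds, the bond orders are of Wiberg's kind, in the IAO basis and the charges are IAO charges.

Now the top of the path, where the things to look at are the two gaps that have to close, carbon to carbon and oxygen to carbon. 29% into the stretch of the path in which the bonds change, the electronic energy at B3LYP-D3(BJ)/def2-SVP in the gas phase stands at 11.3 kcal/mol above the complex of the two partners; C5-C7 is 2.13 Å long (bond order 0.34), O6-C3 is 2.47 Å long (0.15). As for its place, the transition state comes at 29% of the stretch of the path in which the bonds change. The height of this point is an 11.3 kcal/mol barrier in electronic energy above the complex of the two partners at B3LYP-D3(BJ)/def2-SVP in the gas phase. A single-point energy on the same geometries yields a 15.2 kcal/mol barrier in electronic energy above the complex of the two partners at ωB97M-V/def2-TZVP//B3LYP-D3(BJ)/def2-SVP in the gas phase.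

The question of sequence is settled by following both bond orders through the whole stretch. Along the path O6-C3 lags behind C5-C7. The positions of the two midpoints can be given as well. C5-C7 reaches half of its change at 37% of the stretch of the path in which the bonds change. O6-C3 reaches half of its change at 67% of that stretch.

What remains is the product end. There the quantities to read are again the two new ring bonds, now with the quaternary carbon C3 tied to O6 and the methylene carbon C7 tied to C5, and the energy of the closed ring against the starting complex. 98% into the stretch of the path in which the bonds change, the electronic energy at B3LYP-D3(BJ)/def2-SVP in the gas phase stands at 32.3 kcal/mol below the complex of the two partners; C5-C7 is 1.52 Å long (bond order 0.99), O6-C3 is 1.52 Å long (0.88).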